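`CCO[C@@H:3]1[CH:2]=[N:8][CH2:9]1`

We start with the ethoxy group, which sits on C3, and C3 also carries one hydrogen. One neighbour of C3 is C2, the carbon end of the double bond to N8, and the other is the methylene C9, itself bonded to N8. The ring holds four atoms, three carbons and one nitrogen. We write the whole step out as `CCO[C@@H:3]1[CH:2]=[N:8][CH2:9]1>>CCO/[CH:3]=[CH:2]/[N:8]=[CH2:9]`. Reading across, C3-C9 breaks, C3-C2 rises to a double bond, N8-C9 rises to a double bond, and C2-N8 drops to a single bond. The ethoxy group stays on C3, now at one end of an open chain. The step drawn here, read from left to right, is a four-electron ring opening of a 1-azetine.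

How high is the saddle point between these two structures? What happens to that one number as we change the kind of energy, and then the level of theory? And where does the step end up?

We need a convention for the energies: unless something else is named, an energy here is an electronic energy at ωB97M-V/def2-TZVP on geometries from B3LYP-D3(BJ)/def2-SVP in the gas phase, and a barrier is counted from the reactant at its lowest located minimum. For the saddle point between our two structures, the calculation gives a barrier of 28.9 kcal/mol in electronic energy above the reactant at its lowest located minimum at ωB97M-V/def2-TZVP//B3LYP-D3(BJ)/def2-SVP in the gas phase.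

That is the bare electronic energy, and we now walk from it through the other kinds. Zero-point energy is the vibrational energy that a molecule keeps even in its lowest vibrational state. Including it brings us to a barrier of 27.5 kcal/mol in electronic energy with zero-point energy above the reactant at its lowest located minimum at ωB97M-V/def2-TZVP//B3LYP-D3(BJ)/def2-SVP in the gas phase. Going from electronic energy to electronic energy with zero-point energy at B3LYP-D3(BJ)/def2-SVP in the gas phase lowers the barrier, counted from the reactant at its lowest located minimum, by 1.4 kcal/mol. On to enthalpy, where we arrive at a barrier of 27.4 kcal/mol in enthalpy above the reactant at its lowest located minimum at ωB97M-V/def2-TZVP//B3LYP-D3(BJ)/def2-SVP in the gas phase. Free energy comes next, with a barrier of 27.5 kcal/mol in free energy (harmonic, 1 atm) above the reactant at its lowest located minimum at ωB97M-V/def2-TZVP//B3LYP-D3(BJ)/def2-SVP in the gas phase. Going from electronic energy to free energy (harmonic, 1 atm) at B3LYP-D3(BJ)/def2-SVP in the gas phase lowers the barrier, counted from the reactant at its lowest located minimum, by 1.5 kcal/mol. Now we change the treatment of the low modes and arrive at a barrier of 27.6 kcal/mol in free energy (low modes after Grimme, 1 atm) above the reactant at its lowest located minimum at ωB97M-V/def2-TZVP//B3LYP-D3(BJ)/def2-SVP in the gas phase. The standard state remains. With it moved, the harmonic treatment stands at a barrier of 27.5 kcal/mol in free energy (harmonic, 1 M) above the reactant at its lowest located minimum at ωB97M-V/def2-TZVP//B3LYP-D3(BJ)/def2-SVP in the gas phase. The low-mode treatment, for its part, stands at a barrier of 27.6 kcal/mol in free energy (low modes after Grimme, 1 M) above the reactant at its lowest located minimum at ωB97M-V/def2-TZVP//B3LYP-D3(BJ)/def2-SVP in the gas phase.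

Now we hold the geometries fixed and change only the method for the energy. With the saddle point and the minima on both sides kept as optimised at B3LYP-D3(BJ)/def2-SVP, the barrier in electronic energy above the reactant at its lowest located minimum in the gas phase comes to 25.0 kcal/mol at B3LYP-D3(BJ)/def2-SVP, 28.4 kcal/mol at M06-2X/def2-TZVP, 29.2 kcal/mol at ωB97X-D/def2-TZVP and 28.9 kcal/mol at ωB97M-V/def2-TZVP. We look at the gaps between those entries. Set against B3LYP-D3(BJ)/def2-SVP, M06-2X/def2-TZVP//B3LYP-D3(BJ)/def2-SVP raises the barrier, counted from the reactant at its lowest located minimum, by 3.4 kcal/mol, both in electronic energy in the gas phase. Likewise, set against B3LYP-D3(BJ)/def2-SVP, ωB97X-D/def2-TZVP//B3LYP-D3(BJ)/def2-SVP raises the barrier, counted from the reactant at its lowest located minimum, by 4.1 kcal/mol, both in electronic energy in the gas phase.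

Where does the path end? The step has a reaction energy in electronic energy between the minima at the two ends of the path at B3LYP-D3(BJ)/def2-SVP in the gas phase that comes to -10.7 kcal/mol. We note a reaction energy in electronic energy between the minima at the two ends of the path at ωB97M-V/def2-TZVP//B3LYP-D3(BJ)/def2-SVP in the gas phase that comes to -4.8 kcal/mol.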